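`O=c1o[cH:2][c:6](C(F)(F)F)[cH:5][cH:1]1.C1CC1[C:9]#[CH:8]>>O=C1O[C@@H:2]2[C:6](C(F)(F)F)=[CH:5][C@H:1]1[C:9](C1CC1)=[CH:8]2`

`O=c1o[cH:2][c:6](C(F)(F)F)[cH:5][cH:1]1.CC(C)(C)[C:9]#[CH:8]>>CC(C)(C)[C:9]1=[CH:8][C@H:2]2OC(=O)[C@@H:1]1[CH:5]=[C:6]2C(F)(F)F`

Read from left to right, both reactions drawn here are of one class: each is a Diels-Alder reaction of a 2-pyrone with an alkyne.

Both reactions start from the same pyrone, a six-membered ring of five carbons and one oxygen, with a ring carbonyl and a trifluoromethyl group. On this ring, C2 is the carbon bonded to the ring oxygen, C1 is the carbon bonded to the carbonyl carbon, and C5 and C6 lie between them, with the trifluoromethyl group on C6. The partner in both is a terminal alkyne: C8 is the end carbon with its hydrogen, and C9 is the inner carbon. Two bonds form, the same ones in both reactions: C1-C9 and C2-C8. No bond is drawn as breaking. Within the pyrone ring, C1-C5 and C6-C2 each drop to a single bond and C5-C6 rises to a double bond, while the triple bond C9-C8 drops to a double bond.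

The one change lies on the alkyne. The cyclopropyl member carries a three-membered carbon ring there, and the tert-butyl member a carbon with three methyl groups. In each, this group stands on C9, an atom that gains a bond. Each product is a bridged bicyclic lactone: C1 and C2 are the bridgeheads, linked by the ester bridge, by C5-C6 and by C9-C8. The ester bridge stays whole, and the trifluoromethyl group stays on C6.

A barrier means, for both members, the height above the separated molecules; both levels use one set of geometries, optimised at B3LYP-D3(BJ)/def2-SVP; no lower barrier is named where the two lie within 1.0 kcal/mol; the barriers are given in electronic energy, in the gas phase. The cyclopropyl member's barrier stands at 24.8 kcal/mol and the tert-butyl member's at 27.8 kcal/mol at B3LYP/def2-SVP; the gap is 3.0 kcal/mol, and the lower barrier is the cyclopropyl member's. At B3LYP-D3(BJ)/def2-SVP one finds a barrier of 15.8 kcal/mol for the cyclopropyl member and of 17.1 kcal/mol for the tert-butyl member; between the two lies a gap of 1.3 kcal/mol, the cyclopropyl member being the lower. Between B3LYP/def2-SVP and B3LYP-D3(BJ)/def2-SVP the two barriers move by -9.0 kcal/mol (the cyclopropyl member) and -10.7 kcal/mol (the tert-butyl member); the gap, the tert-butyl member's barrier less the cyclopropyl member's, goes from +3.0 kcal/mol to +1.3 kcal/mol: a move of 1.7 kcal/mol. Among 533 counted pairs that 315 reactions of the class form, the same change of level moves a barrier by 9.3 kcal/mol in the median and a pair's gap by 0.9 kcal/mol, sizes without sign; eight of ten gaps move by 2.0 kcal/mol or less; the order that is called at B3LYP/def2-SVP, in 329 pairs, stands at B3LYP-D3(BJ)/def2-SVP in 238, is turned round in 6 and is too close to call in 85; this pair is one of those counted. Turning to a further pair of the class, the estimate of the gap at B3LYP-D3(BJ)/def2-SVP is the gap at B3LYP/def2-SVP, to within 2.0 kcal/mol in eight cases of ten; a barrier by itself moves by 9.3 kcal/mol in the median, at least twice as far as a gap (0.9 kcal/mol); these numbers leave aside how near either level comes to the truth. The gap of this pair moves by 1.7 kcal/mol, which lies within the 2.0 kcal/mol that covers eight cases of ten; the cyclopropyl member has the lower barrier at B3LYP/def2-SVP and at B3LYP-D3(BJ)/def2-SVP alike: the order holds.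

How often such an estimate holds was counted on some computed cases of the class; for further cases it may hold less often.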